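`CC(C)(C)[C:2]#[N+:5][CH2-:3].Br[C:9]#[CH:4]>>CC(C)(C)[C:2]1=[N:5][CH2:3][C:9](Br)=[CH:4]1`

`CC[C:2]#[N+:5][CH2-:3].Br[C:9]#[CH:4]>>CC[C:2]1=[N:5][CH2:3][C:9](Br)=[CH:4]1`

Taken from left to right as drawn, each of the two reactions is a 1,3-dipolar cycloaddition of a nitrile ylide to an alkyne.

One group separates the two reactions: a tert-butyl group in the tert-butyl member stands where an ethyl group stands in the ethyl member. On the left-hand side of each reaction are two separate molecules. One is the nitrile ylide, a chain of C2, N5 and C3 in which a triple bond joins C2 to N5, N5 bears a positive formal charge and the methylene carbon C3 a negative one. The other is the alkyne, with a triple bond between C4 and C9 and bromine on C9. On the right-hand side stands one neutral molecule, which contains a five-membered ring of four carbons and one nitrogen. Its new bonds are C2-C4 and C3-C9, the two links that close the ring. No bond is gone outright; what is gone are the two triple bonds and the two formal charges. The link between C2 and N5 is drawn double on the right-hand side, and C4-C9 is drawn double as well. The changed group is bonded directly to C2 on both sides: on the left to a carbon of the ylide's triple bond, on the right to the ring carbon that carries the new C2-C4 bond and the double bond to nitrogen. It sits on an atom whose bonds change.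

What is compared throughout is the electronic reaction energy in the gas phase; lower means further towards the negative; at 1.0 kcal/mol or less apart, two reaction energies are too close to call; at neither level is a structure relaxed again: reactants and products stand as optimised at B3LYP-D3(BJ)/def2-SVP; one definition serves both members: right-hand side less left-hand side, taken between the separate, relaxed molecules of the two sides.

At B3LYP/def2-SVP the tert-butyl member shows a reaction energy of -93.8 kcal/mol, the ethyl member one of -95.0 kcal/mol: the ethyl member is lower in reaction energy by 1.2 kcal/mol.

At B3LYP-D3(BJ)/def2-SVP the reaction energy of the tert-butyl member is -100.6 kcal/mol and that of the ethyl member -100.8 kcal/mol; with a difference of 0.2 kcal/mol no lower member is named.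

Subtracting the tert-butyl member's reaction energy from the ethyl member's gives the energy of a formal exchange: the ethyl member's reaction forwards, the tert-butyl member's backwards.

The step from B3LYP/def2-SVP to B3LYP-D3(BJ)/def2-SVP changes the reaction energy of the tert-butyl member by -6.8 kcal/mol and that of the ethyl member by -5.8 kcal/mol: the difference goes from -1.2 kcal/mol to -0.2 kcal/mol, a change of 1.0 kcal/mol.

From 305 reactions of this class 330 pairs were formed and counted: a pair's difference changes by a median of 0.7 kcal/mol, against 7.0 kcal/mol for a reaction energy alone, both as sizes; in eight pairs out of ten the change is 1.4 kcal/mol or less; a lower member can be named at B3LYP/def2-SVP in 218 pairs: at B3LYP-D3(BJ)/def2-SVP the same member is lower in 161, the other in 1, and the call is too close in 56; this pair is one of the pairs counted for the class.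

For a pair of the class that was not counted, estimate the difference at B3LYP-D3(BJ)/def2-SVP by the one at B3LYP/def2-SVP; eight times out of ten the two lie within 1.4 kcal/mol; in 161 of the 218 ranked pairs the lower member stays the same; a difference changes by 0.7 kcal/mol in the median, a reaction energy on its own shifts by 7.0 kcal/mol: at least twice as much; agreement between the two settings is counted; the accuracy of either level is a separate matter.

For this pair the rule is off by 1.0 kcal/mol, a miss within the 1.4 kcal/mol that covers eight pairs in ten; at B3LYP/def2-SVP the lower reaction energy belongs to the ethyl member; at B3LYP-D3(BJ)/def2-SVP the call is too close.

How often such an estimate holds was counted on some computed cases of the class; for further cases it may hold less often.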